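I start with the drawing: `C/[C:1](=[C:6](\O)[CH:8]=[CH2:5])[NH:7]O>>C[C:1](/[C:6](O)=[CH:8]/[CH3:5])=[N:7]\O`. C1 carries a methyl group, the nitrogen N7 and a double bond to C6. N7 carries a hydroxyl group and the hydrogen H7. C6 carries a second hydroxyl group and a vinyl group, C8 double-bonded to the methylene end C5.

I read the change straight off. C5-H7 forms and N7-H7 breaks: H7 moves from nitrogen to carbon. N7-C1 rises to a double bond. C6-C1 drops to a single bond. C6-C8 rises to a double bond. C8-C5 drops to a single bond. The double bonds move along the chain in the same step. At the saddle point the reacting atoms form a ring of six atoms: N7, H7, C5, C8, C6 and C1.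

Now the levels. I take the geometries from B3LYP-D3(BJ)/def2-SVP in gas phase: the saddle point and the minima on both sides were optimised there. The other levels are single points on those geometries: B3LYP/def2-SVP, M06-2X/def2-TZVP and ωB97M-V/def2-TZVP. What does the dispersion term do to the barrier? What does going to each of the other two levels do to it? How high is the barrier at each level? What energy separates the two ends of the path?

Unless something else is named, an energy here is an electronic energy at B3LYP-D3(BJ)/def2-SVP in the gas phase, and a barrier is counted from the minimum at the reactant end of the path.

I begin with the dispersion term alone. At B3LYP-D3(BJ)/def2-SVP, in electronic energy, the D3(BJ) dispersion term moves the barrier, counted from the minimum at the reactant end of the path, by 0.6 kcal/mol, which counts as about the same. Now I turn to the two other levels, one at a time. Going from B3LYP-D3(BJ)/def2-SVP to M06-2X/def2-TZVP//B3LYP-D3(BJ)/def2-SVP, in electronic energy in the gas phase, raises the barrier, counted from the minimum at the reactant end of the path, by 5.8 kcal/mol. For the remaining level, going from B3LYP-D3(BJ)/def2-SVP to ωB97M-V/def2-TZVP//B3LYP-D3(BJ)/def2-SVP, in electronic energy in the gas phase, raises the barrier, counted from the minimum at the reactant end of the path, by 5.5 kcal/mol.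

With the shifts told, I want the height of the climb that carries H7 from N7 to C5. In the calculation, keeping the structures of the saddle point and of the minima on both sides as B3LYP-D3(BJ)/def2-SVP gave them, the barrier in electronic energy above the minimum at the reactant end of the path in the gas phase is 53.4 kcal/mol at B3LYP-D3(BJ)/def2-SVP, 54.0 kcal/mol at B3LYP/def2-SVP, 59.2 kcal/mol at M06-2X/def2-TZVP and 58.9 kcal/mol at ωB97M-V/def2-TZVP.

One question is left: the two ends of the path. At the product end C5 is a methyl group and N7 is doubly bonded to C1. The calculation gives a -17.1 kcal/mol reaction energy in electronic energy between the minima at the two ends of the path at B3LYP-D3(BJ)/def2-SVP in the gas phase. The same step carries a -18.2 kcal/mol reaction energy in electronic energy between the minima at the two ends of the path at B3LYP/def2-SVP//B3LYP-D3(BJ)/def2-SVP in the gas phase. The next single point brings a -16.0 kcal/mol reaction energy in electronic energy between the minima at the two ends of the path at M06-2X/def2-TZVP//B3LYP-D3(BJ)/def2-SVP in the gas phase. The final one brings a -16.5 kcal/mol reaction energy in electronic energy between the minima at the two ends of the path at ωB97M-V/def2-TZVP//B3LYP-D3(BJ)/def2-SVP in the gas phase.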